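Start with what the drawings show, and ask what they can settle. In `Fc1ccccc1[C:4]#[N+:5][S-:9]` and in `Fc1c(F)c(F)c([C:4]#[N+:5][S-:9])c(F)c1F`, C4 carries the aryl ring and is joined to N5, and N5 is joined to S9. The two members differ in that ring alone: 2-fluorophenyl in one, pentafluorophenyl in the other. The partner in both is `[CH:6]#[C:8]C(F)(F)F`, with the trifluoromethyl group on C8 and a hydrogen on C6. Two bonds form, C4-C8 and S9-C6. The varied group stands on C4, an atom that gains a bond, and the trifluoromethyl group stands on C8, its new neighbour.

Which member has the lower barrier? The forecaster reasoned that the barrier would depend chiefly on how well the dipole gives electron density to the empty orbital of the alkyne. It expected the single ortho fluorine to leave the 2-fluorophenyl dipole with a high-lying filled orbital. The forecaster thought that the pentafluorophenyl group would deplete the dipole and weaken that interaction. The forecaster concluded that the 2-fluorophenyl member would have the lower barrier and that a definite gap would separate the two.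

Energies are given in electronic energy at ωB97M-V/def2-TZVP//B3LYP-D3(BJ)/def2-SVP in the gas phase, unless something else is named, and a barrier is counted from the separated molecules. The blind forecast that the 2-fluorophenyl member would have the lower barrier does not hold: the barrier in electronic energy above the separated molecules at ωB97M-V/def2-TZVP//B3LYP-D3(BJ)/def2-SVP in the gas phase for the 2-fluorophenyl member, 6.3 kcal/mol, is higher than that for the pentafluorophenyl member, 5.0 kcal/mol. Now the gap itself. The blind forecast of 1.5 kcal/mol for the gap by which the 2-fluorophenyl member would lie below the other, both barriers taken in electronic energy above the separated molecules at ωB97M-V/def2-TZVP//B3LYP-D3(BJ)/def2-SVP in the gas phase, came out 2.8 kcal/mol too large. How large is the difference, counted from one member to the other? The barrier in electronic energy above the separated molecules at ωB97M-V/def2-TZVP//B3LYP-D3(BJ)/def2-SVP in the gas phase of the pentafluorophenyl member lies 1.3 kcal/mol below that of the 2-fluorophenyl member.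

What has to be known next is what each transition state looks like. The charges are IAO charges and the bond orders are of Wiberg's kind, in the IAO basis, at B3LYP-D3(BJ)/def2-SVP. The change sits on C4. The bond to ask about to begin with is C4-C8, and S9-C6 belongs beside it. The optimised structures show lengths of 2.41 Å for C4-C8 and 2.61 Å for S9-C6 at the transition state of the 2-fluorophenyl member and lengths of 2.40 Å for C4-C8 and 2.64 Å for S9-C6 at the transition state of the pentafluorophenyl member. Do the charges on the reacting carbons separate the members? The two members are about the same in the C4-C8 distance, the charge on C4, the charge on C8 and the charge on C6, all at the transition state. That leaves S9, the atom at the end of the chain that starts at C4. The calculation has a charge of 0.07 e on S9 at the transition state of the 2-fluorophenyl member and a charge of 0.09 e on S9 at the transition state of the pentafluorophenyl member.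

Where on the path do these structures lie? The transition state is early in both members. And where does each step end? The reaction energy in electronic energy between the separate, relaxed molecules of the two sides at ωB97M-V/def2-TZVP//B3LYP-D3(BJ)/def2-SVP in the gas phase for the pentafluorophenyl member, -95.2 kcal/mol, is lower than that for the 2-fluorophenyl member, -91.6 kcal/mol. One more question: how do the same two barriers look at the level of the geometries? The barrier in electronic energy above the separated molecules at B3LYP-D3(BJ)/def2-SVP in the gas phase for the 2-fluorophenyl member, 2.8 kcal/mol, is higher than that for the pentafluorophenyl member, 1.7 kcal/mol.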